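`CC(=O)[C@H:3]([CH2:5]c1ccccc1)[O:7][CH:2]=[O:1]`

The ring in which the bonds change holds six reacting atoms at the saddle point: H5, O1, C2, O7, C3 and C5. The step as drawn is `CC(=O)[C@H:3]([CH2:5]c1ccccc1)[O:7][CH:2]=[O:1]>>CC(=O)/[CH:3]=[CH:5]/c1ccccc1.[O:7]=[CH:2][OH:1]`. As drawn, from left to right, this step is an ester pyrolysis (syn elimination of an acid from a carboxylic or carbonic ester).

Take the reactant, `CC(=O)[C@H:3]([CH2:5]c1ccccc1)[O:7][CH:2]=[O:1]`, atom by atom. It is a methyl ketone with a formate ester on the carbon next to the carbonyl. That carbon is C3, a stereocentre as drawn, and it carries four things: the acetyl group, one hydrogen, the ester oxygen O7 and the neighbouring carbon C5. O7 is joined to C2, the carbon of the formate group. C2 has a double bond to O1 and carries one hydrogen of its own, which is not among the reacting atoms and stays on C2 in the acid. C5 is a methylene carbon standing between C3 and the phenyl ring, and H5 is one of its two hydrogens.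

Now go round the atoms. The formate carbonyl oxygen O1 takes up H5 from C5, so H5-O1 forms and H5-C5 breaks. On the other side of the chain, C3-O7 breaks, and the formate group leaves C3 altogether. That makes one bond formed and two broken. The other three bonds of the ring change their order. C5-C3 rises to a double bond. O7-C2 rises to a double bond. C2-O1 drops to a single bond.

Two molecules come out of the one. The first is the enone `CC(=O)/[CH:3]=[CH:5]/c1ccccc1`, where the new double bond has the acetyl group on C3 and the phenyl ring on C5, drawn trans across it. C3 and C5 each keep one hydrogen, and C3 is no longer a stereocentre. The second is formic acid, `[O:7]=[CH:2][OH:1]`, in which O7 is now the carbonyl oxygen and O1 carries the former H5. The oxygen that left C3 and the oxygen that took up the hydrogen thus belong to the same formate group.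

How far have H5-O1, H5-C5 and C3-O7 come at the saddle point of this step?

Energies are electronic, at B3LYP-D3(BJ)/def2-SVP in the gas phase, counted from the minimum at the reactant end of the path; how far a bond has come means the share made of its change in Wiberg bond order between the path's two ends. The barrier comes to 42.0 kcal/mol, the reaction energy to -3.5 kcal/mol. At the saddle point H5-O1 measures 1.34 Å (bond order 0.33), H5-C5 measures 1.29 Å (bond order 0.47) and C3-O7 measures 1.99 Å (bond order 0.37). 51%: so far, on the mean, the three forming and breaking bonds have come at the saddle point; over 208 steps of the class, computed alike, the median is 53%, and the middle eight tenths run from 50% to 55%: this step lies at the lower edge of that span, within a point of its end. Up to a reaction energy of +8.8 kcal/mol, their median, these steps make up the less uphill half, with saddle points at a median of 52%; the other half at 53%: within a point of each other: in this class the two halves do not part; this step is of the less uphill half. Three classes computed alike, in the order of their median reaction energies, each with that median and with the median of how far the bonds have come at its saddle points: a retro-Diels-Alder loss of carbon dioxide from the bicyclic adduct of a 2-pyrone and an alkyne, 169 steps: -53.1 kcal/mol, 39%; a 1,3-dipolar cycloaddition of a sulfine (a thiocarbonyl oxide) to an alkene, 450 steps: -32.0 kcal/mol, 37%; this step's class, 208 steps: +8.8 kcal/mol, 53%. Eight of ten or more of the steps of this step's class keep within 3 points of its median; allow for as much on a next step of the class. At the more reliable ωB97M-V/def2-TZVP the median reaction energy for the 1,3-dipolar cycloaddition of a sulfine to an alkene would be about -28 kcal/mol in place of -32.0 kcal/mol.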